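Student: Here is `[CH:8]#[N+:9][NH-:7].CC(=O)N(C)[CH:3]=[CH2:2]>>CC(=O)N(C)[C@H:3]1[CH:8]=[N:9][NH:7][CH2:2]1`. Which bonds have to be made and broken, what sits at each reacting atom, and what barrier does this step have in two kinds of calculation?

Tutor: Start with the bonds. Two bonds form, C8-C3 and N7-C2. C8-N9 drops from a triple to a double bond, and C3-C2 drops to a single bond. As drawn, from left to right, this step is a 1,3-dipolar cycloaddition of a nitrile imine to an alkene.

Now take each molecule in turn. The nitrile imine `[CH:8]#[N+:9][NH-:7]` is a chain of three heavy atoms, C8, N9 and N7. C8 carries one hydrogen and is joined to N9 by the triple bond. N9 bears a formal positive charge and carries no hydrogen. N7 bears a formal negative charge and carries one hydrogen. N9-N7 is drawn as a single bond on both sides of the arrow, so the drawing shows no change there.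

The alkene `[CH2:2]=[CH:3]N(C)C(C)=O` has its double bond between C3 and C2. C2 is a methylene end with two hydrogens. C3 carries one hydrogen and the amide nitrogen, and that nitrogen also bears a methyl group and an acetyl group.

The two ends of the chain each find a partner: C8 bonds to C3, the carbon with the amide nitrogen, and N7 bonds to C2, the methylene end. At the saddle point, the reacting atoms form a ring of five atoms.

The product `CC(=O)N(C)[C@H:3]1[CH:8]=[N:9][NH:7][CH2:2]1` holds a new five-membered ring, closed through C8-C3 and N7-C2. In it, C8 bears one hydrogen and a double bond to N9, N7 bears its hydrogen, both formal charges are gone, and C3 is drawn as a stereocentre bearing the amide nitrogen.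

Gas phase, electronic energies, barriers from the separated molecules; the geometries come from B3LYP-D3(BJ)/def2-SVP. This step's barrier is 8.4 kcal/mol at B3LYP-D3(BJ)/def2-SVP and 12.0 kcal/mol at ωB97M-V/def2-TZVP: it moves by +3.6 kcal/mol. The class's own record, 173 steps computed alike: a median move of +3.7 kcal/mol, eight of ten from +3.0 kcal/mol to +5.3 kcal/mol: this step lies inside that span. In eight of ten or more of these steps the class's median, added to the barrier at B3LYP-D3(BJ)/def2-SVP, gave the barrier at ωB97M-V/def2-TZVP to within 1.6 kcal/mol: on a next step of the class computed alike allow for that much. For this step the sum is 12.1 kcal/mol and the barrier at ωB97M-V/def2-TZVP 12.0 kcal/mol: 0.1 kcal/mol apart, within the allowance.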